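In `CO[C:3]1=[CH:5]C[CH:2]=[CH:9]1` a methoxy group stands on C3, the ring methylene joins C5 and C2, and C9 lies between C3 and C2. In `N#C/[CH:1]=[CH:6]/Cl` the cyano group stands on C1 and the chlorine on C6, on opposite sides of the double bond. The product `CO[C:3]1=[CH:9][C@H:2]2C[C@@H:5]1[C@@H:1](C#N)[C@@H:6]2Cl` shows what has to happen. C5-C1 forms and C2-C6 forms, so the carbon next to the methoxy-bearing C3 is joined to the cyano-bearing carbon, and C2 is joined to the chlorine-bearing one. C5-C3 drops to a single bond, C9-C2 drops to a single bond, and C1-C6 drops to a single bond, while C3-C9 rises to a double bond. The methoxy group therefore stays on a double bond in the bicyclic product. At the saddle point the reacting atoms form a ring of six atoms, and the approach is endo.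

The saddle point and the minima on both sides were optimised at B3LYP-D3(BJ)/def2-SVP in the gas phase, and every other level is a single point on those structures. How high is the barrier, and how does the number differ when the level is exchanged? For the energies a convention is needed: the level is B3LYP-D3(BJ)/def2-SVP in the gas phase and the energies are given in electronic energy, unless something else is named; a barrier is counted from the separated molecules. For this step the calculation gives a barrier in electronic energy above the separated molecules at B3LYP-D3(BJ)/def2-SVP in the gas phase that comes to 9.1 kcal/mol. The same level taken bare of its correction term yields a barrier in electronic energy above the separated molecules at B3LYP/def2-SVP//B3LYP-D3(BJ)/def2-SVP in the gas phase that comes to 20.3 kcal/mol. With the other basis set the result is a barrier in electronic energy above the separated molecules at B3LYP-D3(BJ)/def2-TZVP//B3LYP-D3(BJ)/def2-SVP in the gas phase that comes to 13.6 kcal/mol. Next in the series stands a barrier in electronic energy above the separated molecules at ωB97X-D/def2-SVP//B3LYP-D3(BJ)/def2-SVP in the gas phase that comes to 13.4 kcal/mol, and beside it a barrier in electronic energy above the separated molecules at ωB97X-D/def2-TZVP//B3LYP-D3(BJ)/def2-SVP in the gas phase that comes to 17.8 kcal/mol. The remaining single point has a barrier in electronic energy above the separated molecules at ωB97M-V/def2-TZVP//B3LYP-D3(BJ)/def2-SVP in the gas phase that comes to 15.4 kcal/mol.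

What does the reaction release? At the geometry's own level the computed value is a reaction energy of -32.1 kcal/mol in electronic energy between the separate, relaxed molecules of the two sides at B3LYP-D3(BJ)/def2-SVP in the gas phase. Two of the single points give a reaction energy of -22.3 kcal/mol in electronic energy between the separate, relaxed molecules of the two sides at B3LYP/def2-SVP//B3LYP-D3(BJ)/def2-SVP in the gas phase and a reaction energy of -35.1 kcal/mol in electronic energy between the separate, relaxed molecules of the two sides at ωB97M-V/def2-TZVP//B3LYP-D3(BJ)/def2-SVP in the gas phase.

The shifts of the barrier come in the same order of levels. Going from B3LYP-D3(BJ)/def2-SVP to B3LYP/def2-SVP//B3LYP-D3(BJ)/def2-SVP, in electronic energy in the gas phase, raises the barrier, counted from the separated molecules, by 11.2 kcal/mol. Going from B3LYP-D3(BJ)/def2-SVP to B3LYP-D3(BJ)/def2-TZVP//B3LYP-D3(BJ)/def2-SVP, in electronic energy in the gas phase, raises the barrier, counted from the separated molecules, by 4.5 kcal/mol. Going from B3LYP-D3(BJ)/def2-SVP to ωB97X-D/def2-SVP//B3LYP-D3(BJ)/def2-SVP, in electronic energy in the gas phase, raises the barrier, counted from the separated molecules, by 4.3 kcal/mol. Going from B3LYP-D3(BJ)/def2-SVP to ωB97X-D/def2-TZVP//B3LYP-D3(BJ)/def2-SVP, in electronic energy in the gas phase, raises the barrier, counted from the separated molecules, by 8.7 kcal/mol. Going from B3LYP-D3(BJ)/def2-SVP to ωB97M-V/def2-TZVP//B3LYP-D3(BJ)/def2-SVP, in electronic energy in the gas phase, raises the barrier, counted from the separated molecules, by 6.3 kcal/mol.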